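Bonds to make and break in `C[C:6](Cl)=[C:4]=O.C1C[CH:1]=[CH:8]O1>>C[C@@:6]1(Cl)[C:4](=O)[C@H:8]2OCC[C@@H:1]12`: C6-C1 forms, C4-C8 forms, and no bond breaks outright, while C6-C4 drops to a single bond and C8-C1 drops to a single bond. The step drawn here, read from left to right, is a [2+2] cycloaddition of a ketene with an alkene to a cyclobutanone. The ketene is `C[C:6](Cl)=[C:4]=O`: C6 carries a methyl group and a chlorine and is double-bonded to C4, and C4 is double-bonded to its oxygen. The alkene is `[CH:1]1=[CH:8]OCC1`, a five-membered ring with one oxygen. C8 is the alkene carbon bonded to that ring oxygen, C1 is the alkene carbon bonded to a ring methylene, and each of the two carries one hydrogen. New in `C[C@@:6]1(Cl)[C:4](=O)[C@H:8]2OCC[C@H:1]21` is a four-membered ring of C6, C4, C8 and C1, fused to the five-membered ring along C8-C1. C6 is now a quaternary carbon with the methyl group and the chlorine on it, C4 is the ring carbonyl carbon, C8 bears the ring oxygen and one hydrogen, and C1 bears the ring methylene and one hydrogen. Counted from the separated molecules: electronic energies, gas phase, geometries from B3LYP-D3(BJ)/def2-SVP throughout. This step's barrier reads 25.9 kcal/mol at M06-2X/def2-TZVP and 26.4 kcal/mol at ωB97M-V/def2-TZVP, a move by +0.5 kcal/mol. Eight of ten of the 76 steps of its class computed alike show a move between -0.5 kcal/mol and +0.5 kcal/mol, with a median of 0.0 kcal/mol: this step lies at the upper edge of that span. In the median the class hardly moves, by 0.0 kcal/mol: what matters is the allowance; for a next step of this class computed alike, add the class's median to its barrier at M06-2X/def2-TZVP and allow 0.5 kcal/mol either way for the barrier at ωB97M-V/def2-TZVP: of the steps counted, eight of ten or more bear that out. Two distances for this step: 0.5 kcal/mol between its barriers at M06-2X/def2-TZVP and at ωB97M-V/def2-TZVP as they stand, 0.5 kcal/mol once the median is added (25.9 kcal/mol): the latter is within the allowance. The 76 steps counted include this step.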